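At the reactant end of the path two separate molecules stand, each with its bonds as drawn: `COC(=O)C[N+:4](=[CH2:2])[O-:3].C[C:6](CO)=[CH2:9]>>COC(=O)C[N:4]1[CH2:2][C@@:6](C)(CO)[CH2:9][O:3]1`. In the nitrone, N4 carries the positive formal charge. It is double-bonded to the methylene carbon C2 and single-bonded to O3, which carries the negative formal charge, and a further neighbour is a methylene group that leads to the methyl ester group. In the alkene, C6 bears a methyl group and a hydroxymethyl group, and it is double-bonded to the methylene carbon C9.

The step drawn here, read from left to right, is a 1,3-dipolar cycloaddition of a nitrone to an alkene.

Two bonds form, C2-C6 and O3-C9. In the drawing, C2-N4 drops to a single bond and C6-C9 drops to a single bond. The product holds a ring of five atoms, N4, C2, C6, C9 and O3, and its formal charges are gone: N4 is neutral with three single bonds, O3 is joined to N4 and C9, and C6 has four carbon neighbours. The ester group and the hydroxyl group take part in none of the drawn bond changes. At the transition state the reacting atoms form a ring of five atoms, and its shape is endo, with the methyl group as the reference.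

What follows is electronic energy at B3LYP-D3(BJ)/def2-SVP in the gas phase, with each barrier counted from the complex of the two partners, wherever nothing else is named. Bond orders are Wiberg bond orders in the IAO basis. How far apart do C2 and C6, and O3 and C9, stand near the start of the stretch in which the bonds change, and what energy does that point have? The point at 2% of the stretch of the path in which the bonds change has an electronic energy at B3LYP-D3(BJ)/def2-SVP in the gas phase of 14.2 kcal/mol above the complex of the two partners, with 2.74 Å for C2-C6 (bond order 0.05), 2.58 Å for O3-C9 (0.06).

The path has a single stage. How high is the transition state of this path? The calculation gives a 24.7 kcal/mol barrier above the complex of the two partners, in electronic energy at B3LYP-D3(BJ)/def2-SVP in the gas phase, and beside it stands a 26.5 kcal/mol barrier above the complex of the two partners, in electronic energy at ωB97M-V/def2-TZVP//B3LYP-D3(BJ)/def2-SVP in the gas phase.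

Where on the stretch in which the bonds change does that transition state lie? The transition state lies at 50% of the stretch of the path in which the bonds change. Judged by how far the bond changes have come, the transition state is early. The atoms to look at there are C2, C6, O3 and C9, the ends of the two new bonds. The point at 50% of the stretch of the path in which the bonds change has an electronic energy at B3LYP-D3(BJ)/def2-SVP in the gas phase of 24.7 kcal/mol above the complex of the two partners, with 2.13 Å for C2-C6 (bond order 0.40), 2.14 Å for O3-C9 (0.36).

At 50% of that stretch the path is not yet at its end: the energy there lies 41.6 kcal/mol above the minimum at the product end of the path. The step has a reaction energy that comes to -16.9 kcal/mol between the minima at the two ends of the path, in electronic energy at B3LYP-D3(BJ)/def2-SVP in the gas phase.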